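What was the forecaster's first thought on seeing `n1c2c(cc(cc2)NCc2c([O-:4])cccc2)c(N)nc1N.C=C[CH2:7][Br:3]>>c1(ccccc1CNc1ccc2nc(N)nc(c2c1)N)[O:4][CH2:7]C=C.[Br-:3]`? What happens here is an SN2 attack on an alkyl halide by an aryloxide. Read the drawing with me. The substrate carries its negative charge on O4, and the allyl bromide carries Br3 on C7. In the products O4 is bonded to C7, and Br3 stands alone as bromide. So O4-C7 forms and C7-Br3 breaks.

The forecaster pictured O4 attacking C7 from the back, with Br3 leaving from the opposite side. What should set the height of the barrier? The forecaster reasoned that the ring spreads the charge of the phenoxide, which would make it a weaker nucleophile than a localized anion. It also expected the neighbouring amine hydrogen to steady O4 and to have to loosen during the attack. The forecaster argued that both effects should raise the barrier. The forecaster thought that the adjacent double bond should help, because its π system would overlap with the bonds changing at C7. It judged bromide a good leaving group and the primary carbon open to attack. It weighed these factors and guessed a figure for the barrier.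

What about the two bonds? The forecaster reasoned that replacing a stabilized phenoxide by bromide would release energy. It guessed a length for each changing bond at the transition state, with O4-C7 expected to sit well beyond its final length and C7-Br3 expected to stretch beyond its length in the reactant.

Now you can turn to the calculation. A neural network potential named OrbMol v2 gave coordinates and energies. Barriers count from the two partners' complex, as gas-phase electronic energy, unless said otherwise. How high is the step? The calculation arrives at a 13.7 kcal/mol barrier. The blind guess of 11.0 kcal/mol for the barrier turned out 2.7 kcal/mol too low. The barrier belongs to a single starting conformer.

On to the bonds. Charges and Wiberg bond orders are from GFN2-xTB.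

Take O4-C7, the bond that forms. The optimised structure shows O4-C7 with a bond order of 0.29 at the saddle point. How long is it? You have O4-C7 at 1.42 Å at the product end and O4-C7 measuring 2.07 Å at the saddle point. The forecast of 2.02 Å for O4-C7 turned out 0.05 Å too short.

Next comes C7-Br3, the bond that breaks. The computed saddle point has C7-Br3 with a bond order of 0.45. And its length? You have a C7-Br3 distance of 1.98 Å at the reactant end of the path and C7-Br3 measuring 2.48 Å at the saddle. The forecast of 2.33 Å for C7-Br3 proved 0.15 Å too short. The potential approximates ωB97M-V/def2-TZVPD.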